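How much does the barrier of this step depend on the level of theory?

Two bonds have to form in `Br[C:8]([CH:3]=[CH2:2])=[CH2:9].Brc1ccc(C[CH:4]=[O:5])cc1>>Brc1ccc(C[C@H:4]2[CH2:2][CH:3]=[C:8](Br)[CH2:9][O:5]2)cc1`: C2-C4 and C9-O5. No bond breaks outright. C2-C3 drops to a single bond, C8-C9 drops to a single bond and C4-O5 drops to a single bond, and C3-C8 rises to a double bond. C2 and C9 are the two methylene ends of the diene, C4 and O5 are the carbon and oxygen of the aldehyde group, and the bromine stays on C8. Joining those ends closes a six-membered ring with O5 in it.

As drawn, from left to right, this step is a hetero-Diels-Alder reaction of a diene with a heterodienophile.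

At the saddle point between the two sides, the reacting atoms form a ring of six atoms, and its shape is endo. That saddle point and the minima on both sides were optimised at B3LYP-D3(BJ)/def2-SVP; every other level below is a single point on those geometries. Two things are open. How high is the barrier at each level? What does the reaction energy come to at each? The setting, unless another is named: electronic energy, B3LYP-D3(BJ)/def2-SVP, the gas phase, with a barrier measured from the separated molecules.

Take the shifts one level at a time, with the geometries left as they are. To begin, from B3LYP-D3(BJ)/def2-SVP to B3LYP/6-31G(d)//B3LYP-D3(BJ)/def2-SVP the barrier, counted from the separated molecules, rises by 12.1 kcal/mol; both barriers are in electronic energy in the gas phase. Next, from B3LYP-D3(BJ)/def2-SVP to M06-2X/def2-TZVP//B3LYP-D3(BJ)/def2-SVP the barrier, counted from the separated molecules, rises by 7.9 kcal/mol; both barriers are in electronic energy in the gas phase. Then, from B3LYP-D3(BJ)/def2-SVP to PBE0-D3(BJ)/def2-TZVP//B3LYP-D3(BJ)/def2-SVP the barrier, counted from the separated molecules, rises by 2.7 kcal/mol; both barriers are in electronic energy in the gas phase. Two levels remain, and their names begin alike. Of these, from B3LYP-D3(BJ)/def2-SVP to ωB97M-V/def2-TZVP//B3LYP-D3(BJ)/def2-SVP the barrier, counted from the separated molecules, rises by 7.4 kcal/mol; both barriers are in electronic energy in the gas phase. And for the other, from B3LYP-D3(BJ)/def2-SVP to ωB97X-D/def2-TZVP//B3LYP-D3(BJ)/def2-SVP the barrier, counted from the separated molecules, rises by 8.3 kcal/mol; both barriers are in electronic energy in the gas phase.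

Now the barriers themselves, in the same order of levels, with the geometry's own level at the head of the row. Level after level on the same structures (the saddle point and the minima on both sides, from B3LYP-D3(BJ)/def2-SVP), the barrier in electronic energy above the separated molecules in the gas phase reads 17.2 kcal/mol at B3LYP-D3(BJ)/def2-SVP, 29.3 kcal/mol at B3LYP/6-31G(d), 25.1 kcal/mol at M06-2X/def2-TZVP, 19.9 kcal/mol at PBE0-D3(BJ)/def2-TZVP, 24.6 kcal/mol at ωB97M-V/def2-TZVP and 25.5 kcal/mol at ωB97X-D/def2-TZVP.

Now the reaction energies, which compare the separated reactants with the product and its new ring. The step carries a reaction energy of -29.7 kcal/mol in electronic energy between the separate, relaxed molecules of the two sides at B3LYP-D3(BJ)/def2-SVP in the gas phase. Beside it stands a reaction energy of -23.8 kcal/mol in electronic energy between the separate, relaxed molecules of the two sides at B3LYP/6-31G(d)//B3LYP-D3(BJ)/def2-SVP in the gas phase. The calculation then gives a reaction energy of -30.0 kcal/mol in electronic energy between the separate, relaxed molecules of the two sides at M06-2X/def2-TZVP//B3LYP-D3(BJ)/def2-SVP in the gas phase. Next comes a reaction energy of -32.7 kcal/mol in electronic energy between the separate, relaxed molecules of the two sides at PBE0-D3(BJ)/def2-TZVP//B3LYP-D3(BJ)/def2-SVP in the gas phase. The row continues with a reaction energy of -29.8 kcal/mol in electronic energy between the separate, relaxed molecules of the two sides at ωB97M-V/def2-TZVP//B3LYP-D3(BJ)/def2-SVP in the gas phase, and it ends with a reaction energy of -28.8 kcal/mol in electronic energy between the separate, relaxed molecules of the two sides at ωB97X-D/def2-TZVP//B3LYP-D3(BJ)/def2-SVP in the gas phase.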